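Student: Which bonds go when this furan-bearing ring comes apart, and what can I say from its two sides alone?

Tutor: Start with the groups on the reacting atoms in `c1coc([C@@H:6]2[CH:5]=[CH:2][CH2:7][N:8]=[N:9]2)c1>>c1coc(/[CH:6]=[CH:5]\[CH:2]=[CH2:7])c1.[N:9]#[N:8]`. As drawn, from left to right, this step is a retro-Diels-Alder loss of dinitrogen from a 3,6-dihydropyridazine to a diene. In the reactant `[CH:2]1=[CH:5][C@@H:6](c2ccco2)[N:9]=[N:8][CH2:7]1`, C6 carries a furan ring, attached through the furan carbon next to the oxygen, and one hydrogen, while C7 is a methylene carbon with two hydrogens. Each of these two carbons holds one nitrogen of the ring: C6 is bonded to N9 and C7 to N8. The ring is six-membered, with four carbons and two nitrogens, and it has two double bonds, C5-C2 and N8-N9. C6 is drawn as a stereocentre. The product side has two molecules. One is the diene `[CH2:7]=[CH:2]/[CH:5]=[CH:6]\c1ccco1`, an open chain of four carbons with a methylene end at C7. The other is dinitrogen `[N:9]#[N:8]`. C6-N9 breaks and C7-N8 breaks. No bond appears between atoms that were unbonded in the reactant. C6-C5 rises to a double bond, and C2-C7 rises to a double bond. C5-C2 drops to a single bond. N8-N9 rises to a triple bond. The C6-C5 double bond is drawn with the furan ring and C2 on the same side of it.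

Both reaction energies are taken between the separate, relaxed molecules of the two sides, the reactant side's energy being taken off the product side's; everything here is at B3LYP-D3(BJ)/def2-SVP in the gas phase, the geometries and harmonic frequencies too; throughout this class one molecule becomes two. This step's reaction energy is -39.7 kcal/mol in electronic energy and -43.5 kcal/mol with zero-point energy: a correction of -3.8 kcal/mol. Zero-point energy is what vibrations hold even at absolute zero; two molecules made from one have fewer vibrations together than the one had. Taking every class together, over 8,144 computed steps in which one molecule becomes two, none larger than 24 non-hydrogen atoms, the middle one of the corrections is -3.8 kcal/mol; four in five stay between -5.0 kcal/mol and -2.4 kcal/mol; without a class to go by, the estimate is the electronic reaction energy less 3.8 kcal/mol, give or take 1.4 kcal/mol. Counting this class alone, 345 steps give a median correction of -4.0 kcal/mol, four in five between -4.3 kcal/mol and -3.7 kcal/mol; the step told here stands inside that range. With the class known, take 4.0 kcal/mol off a further step's electronic reaction energy to get the one with zero-point energy, with a margin of 0.3 kcal/mol, as far as that range reaches from the median; a margin here is on the correction alone, not on the reaction energy's own accuracy. For this step the coarser estimate, -43.5 kcal/mol, meets the computed value to the tenth. Worked with the class's median, -39.7 kcal/mol less 4.0 kcal/mol comes to -43.7 kcal/mol, 0.2 kcal/mol from the computed -43.5 kcal/mol, inside the class's margin of 0.3 kcal/mol; the nearer estimate is the coarser one.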